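`CCOC(=O)[CH2:1][C:4](=O)[N:8]=[N+:7]=[N-:2]`

Notes to self, starting from the drawing. The methylene carbon C1 carries an ethyl ester group and is bonded to the carbonyl carbon C4, and C4 carries the azide chain N8, N7, N2. The step as drawn: `CCOC(=O)[CH2:1][C:4](=O)[N:8]=[N+:7]=[N-:2]>>CCOC(=O)[CH2:1][N:8]=[C:4]=O.[N:7]#[N:2]`. As drawn, from left to right, this step is a Curtius rearrangement.

The left side is one molecule, an acyl azide that also holds an ethyl ester. In its azide chain, N8 has a single bond to C4 and a double bond to N7. N7 bears the formal plus charge, and N2, at the end of the chain, bears the formal minus charge. The right side has two molecules. One is the isocyanate, ethyl isocyanatoacetate, in which C4 has two neighbours, N8 and its oxygen, with a double bond to each. The other is dinitrogen, uncharged, made of N7 and N2. C1 passes from C4 to N8, carrying its two hydrogens and the ester group: C1-N8 is the new bond, and C1-C4 is gone. N8-N7 is gone as well. C4-N8 rises to a double bond. N7-N2 is drawn double on the left and triple on the right.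

Only the level of the energy changes: the geometries are those of B3LYP-D3(BJ)/def2-SVP; all energies are electronic energies in the gas phase; reaction energies are differences between the separate, relaxed molecules of the two sides. This step's reaction energy is -47.9 kcal/mol at B3LYP/def2-SVP and -45.1 kcal/mol at B3LYP-D3(BJ)/def2-SVP, a shift of +2.8 kcal/mol. Over 224 counted steps of this class, the median shift is +3.2 kcal/mol, with eight of ten between +2.4 kcal/mol and +3.8 kcal/mol; this step is among those counted and lies inside that span. For a further step of this class, the estimate of the reaction energy at B3LYP-D3(BJ)/def2-SVP is the value at B3LYP/def2-SVP plus 3.2 kcal/mol; the margin is 0.8 kcal/mol, that span's farthest reach from its median; it is the shift's spread that the margin measures: how near either level comes to the true value is another matter. This step by the rule: -47.9 kcal/mol plus 3.2 kcal/mol comes to -44.7 kcal/mol; the calculation at B3LYP-D3(BJ)/def2-SVP has -45.1 kcal/mol, 0.4 kcal/mol away, inside the margin. With the geometries unchanged, a better level, ωB97M-V/def2-TZVP, gives this step a reaction energy of -54.2 kcal/mol.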